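`CCC/[C:3](C)=[S+:7]/[O-:9].FC(F)(F)[C:5]#[CH:6]>>CCC[C@@:3]1(C)[S:7][O:9][CH:6]=[C:5]1C(F)(F)F`

`CCC/[C:3](C)=[S+:7]/[O-:9].C[C:5]#[CH:6]>>CCC[C@@:3]1(C)[S:7][O:9][CH:6]=[C:5]1C`

Taken from left to right as drawn, the one reaction is a 1,3-dipolar cycloaddition of a sulfine (a thiocarbonyl oxide) to an alkyne and so is the other.

A single group changes between the two: a trifluoromethyl group in the trifluoromethyl member, a methyl group in the methyl member. The left-hand side of each reaction holds two molecules. One is the same sulfine in both, `CCC/[C:3](C)=[S+:7]/[O-:9]`, whose C3 carries a propyl group and a methyl group and is double-bonded to S7, with a positive formal charge on S7 and a negative one on O9. The other is a terminal alkyne, `[CH:6]#[C:5]C(F)(F)F` in the trifluoromethyl member and `[CH:6]#[C:5]C` in the methyl member, with a triple bond C5-C6 and a hydrogen on C6. The right-hand side holds one neutral molecule with a five-membered ring of C3, S7, O9, C6 and C5. It has two bonds that the left-hand side has not: C3-C5 and O9-C6. C3-S7 drops to a single bond, and C5-C6 is a double bond on this side. No bond breaks in either drawing. The changed group sits directly on C5, an atom whose bonds change: on the left-hand side C5 is an alkyne carbon, on the right-hand side a ring carbon joined to C3 and double-bonded to C6.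

Lower means more negative or less positive, and a lower member is named only where the two differ by more than 1.0 kcal/mol; only the level changes; the reaction energies stay electronic and in the gas phase; at neither level is a structure relaxed again: reactants and products stand as optimised at B3LYP-D3(BJ)/def2-SVP; one definition serves both members: right-hand side less left-hand side, taken between the separate, relaxed molecules of the two sides. At B3LYP/def2-SVP the trifluoromethyl member shows a reaction energy of -60.8 kcal/mol, the methyl member one of -49.3 kcal/mol; the difference comes to 11.5 kcal/mol, and the lower value belongs to the trifluoromethyl member. The reaction energies at B3LYP-D3(BJ)/def2-SVP are -68.8 kcal/mol (the trifluoromethyl member) and -57.0 kcal/mol (the methyl member); the trifluoromethyl member's reaction energy is the lower of the two, by 11.8 kcal/mol. The methyl member's reaction energy less the trifluoromethyl member's equals the energy of an exchange on paper, in which the methyl member's reaction runs forwards and the trifluoromethyl member's backwards. Between B3LYP/def2-SVP and B3LYP-D3(BJ)/def2-SVP the shifts in reaction energy are -8.0 kcal/mol for the trifluoromethyl member, -7.7 kcal/mol for the methyl member; the difference between the two changes by 0.3 kcal/mol, from +11.5 kcal/mol to +11.8 kcal/mol. For this class the count runs over 566 pairs, which draw on 461 reactions: a reaction energy shifts by 8.4 kcal/mol in the median, a difference by 0.7 kcal/mol (sizes only); eight in ten differences change by 1.3 kcal/mol at most; of 429 pairs with a lower member at B3LYP/def2-SVP, that member is still the lower at B3LYP-D3(BJ)/def2-SVP in 390, the other one in 1, and the call is too close in 38; that count includes this pair. In the case of one more pair from this class, no correction is applied: the difference at B3LYP/def2-SVP is taken over at B3LYP-D3(BJ)/def2-SVP, and eight times out of ten that misses by 1.3 kcal/mol or less; in 390 of the 429 ranked pairs the lower member stays the same; single reaction energies are shifted at least twice as much, 8.4 kcal/mol against 0.7 kcal/mol in the median; what is measured is the change of level, not the error of either level. Held against that rule, this pair's difference changes by 0.3 kcal/mol, within the rule's 1.3 kcal/mol; the ranking is the same both times: the trifluoromethyl member lies lower at B3LYP/def2-SVP and at B3LYP-D3(BJ)/def2-SVP.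

How often such an estimate holds was counted on some computed cases of the class; for further cases it may hold less often.

A basis as small as def2-SVP describes oxidised sulfur poorly. B3LYP-D3(BJ)/def2-SVP puts the reaction energies too low: on the same geometries ωB97M-V/def2-TZVP gives -56.1 kcal/mol for the trifluoromethyl member and -45.9 kcal/mol for the methyl member.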